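`CCCn1c(=O)c2n[c:6]([C@@H:1]3[CH2:5][CH2:3][C@H:2](C(=O)O)[CH2:4][CH2:7]3)[nH]c2n(CCC)c1=O`

A: The saturated ring C1-C7-C4-C2-C3-C5 is what moves here, carrying the fused bicycle on C1 through C6 and the carboxylic acid on C2: `CCCn1c(=O)c2n[c:6]([C@@H:1]3[CH2:5][CH2:3][C@H:2](C(=O)O)[CH2:4][CH2:7]3)[nH]c2n(CCC)c1=O`

B: The motion is a cyclohexane ring passing out of its chair.

A: Where does C6 stand?

B: In the chair, C6 on C1 is axial. A chair with an axial group need not be the lower of the ring's two chairs.

A: What gave the numbers?

B: The origin of coordinates and energies is OrbMol v2 (a neural network potential).

A: The forecaster, given only the drawing and the motion, read the ring stereocentres and took C6 and the acid on C2 to lie on the same face, the cis isomer, with the acid equatorial. The forecaster started from the barrier of the parent ring, set by torsional strain as the C7-C4-C2-C3 stretch flattened on the way to a half-chair-like top. The axial group on C1 was thought to push the starting chair up through contacts with side hydrogens on C3 and C4, strain that turning the flat bicycle could only partly ease. As the ring flattened, that group was pictured swinging outward and shedding much of this strain, trimming the barrier a little. The acid was judged a spectator, unable to reach the imidazole nitrogen early on the path, and the propyl chains seemed too far away to matter. The forecaster therefore settled on a barrier slightly below the parent value.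

B: What did the calculation find for the ring?

A: The ring starts as a chair and finishes as a boat-like form. The ring's puckering amplitude goes from 0.53 Å in the chair to 0.55 Å at the top and to 0.73 Å in the boat-like form.

B: What did the model learn from?

A: The potential stands in for ωB97M-V with def2-TZVPD.

B: And the climb?

A: Values are gas-phase electronic energy, counted from the first minimum. The path crosses a saddle point 5.9 kcal/mol above the start. The path was traced from a single starting conformer.

B: And the far end?

A: The end lies at 0.4 kcal/mol against the start, which counts as level. This is the first leg of a ring inversion; the way on to the other chair was not computed.

B: And the verdict on the forecast?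

A: On the barrier the forecaster named 9.6 kcal/mol, which is 3.7 kcal/mol too high.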